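`Cl/[CH:6]=[CH:7]/[CH:2]=[CH2:4].O=C1CC[CH:3]=[C:5]1Br`

The question is what the group on C5 does to the endo cycloaddition of the diene `[CH2:4]=[CH:2]/[CH:7]=[CH:6]/Cl` with a ring ketone, when that group is bromine in `O=C1CC[CH:3]=[C:5]1Br` and methyl in `C[C:5]1=[CH:3]CCC1=O`. As drawn, C5 is a ring carbon doubly bonded to C3 and joined directly to the carbonyl carbon. C4 is the bare methylene end of the diene, and C6 is the end that holds the chlorine. The varied group sits on an atom that gains a bond: C4-C5 forms, and C6-C3 forms in the same step. The reacting atoms make up a ring of six atoms. C5-C3, C4-C2 and C7-C6 each drop to a single bond, and C2-C7 rises to a double bond.

From these structures the forecaster reasoned that a bromine on C5 would withdraw electron density through the sigma framework and would reinforce the pull of the carbonyl. A methyl group on C5 was thought to push electron density into the double bond and to weaken its acceptor character. The forecaster expected this electronic effect to decide the matter. It expected the bromo member to have the lower barrier and the methyl member to be slower, and it guessed a size for the gap.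

What follows is electronic energy at ωB97M-V/def2-TZVP on geometries from B3LYP-D3(BJ)/def2-SVP in the gas phase wherever nothing else is named, with each barrier counted from the separated molecules. On the order of the two barriers, the blind forecast that the bromo member would have the lower barrier holds: the barrier in electronic energy above the separated molecules at ωB97M-V/def2-TZVP//B3LYP-D3(BJ)/def2-SVP in the gas phase for the bromo member, 19.4 kcal/mol, is lower than that for the methyl member, 20.9 kcal/mol. As for the size of the difference, the blind forecast of 2.0 kcal/mol for the gap by which the bromo member would lie below the other, both barriers taken in electronic energy above the separated molecules at ωB97M-V/def2-TZVP//B3LYP-D3(BJ)/def2-SVP in the gas phase, came out 0.5 kcal/mol too large, which counts as a hit. In the calculation, the barrier in electronic energy above the separated molecules at ωB97M-V/def2-TZVP//B3LYP-D3(BJ)/def2-SVP in the gas phase of the bromo member lies 1.5 kcal/mol below that of the methyl member.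

The transition states come next, one bond at a time. The bond orders are of Wiberg's kind, in the IAO basis and the charges are IAO charges, at B3LYP-D3(BJ)/def2-SVP. C4-C5 is the new bond on the atom that holds the varied group. The optimised structures have C4-C5 measuring 2.38 Å at the transition state of the bromo member and C4-C5 measuring 2.35 Å at the transition state of the methyl member. C6-C3 is the other new bond, on the diene end that holds the chlorine. Here the structures have C6-C3 measuring 2.10 Å at the transition state of the bromo member and C6-C3 measuring 2.13 Å at the transition state of the methyl member. Within each member the two bonds stand side by side: C6-C3 at the transition state of the bromo member, 2.10 Å, is shorter than C4-C5, 2.38 Å, and C6-C3 at the transition state of the methyl member, 2.13 Å, is shorter than C4-C5, 2.35 Å. At the transition state of the bromo member, C4-C5 is less advanced than C6-C3. The transition state is early in both members.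

The charge comes next, on the atom that holds the varied group. The charge on C5 at the transition state of the bromo member, -0.14 e, is more negative than that at the transition state of the methyl member, -0.04 e. At the other three carbons of the new bonds, the two members are about the same in the charge on C4, the charge on C6 and the charge on C3, all at the transition state.

The step ends at `O=C1CC[C@@H]2[C@H](Cl)C=CC[C@]12Br` and `C[C@]12CC=C[C@@H](Cl)[C@H]1CCC2=O`. On the energy of that step, the reaction energy in electronic energy between the separate, relaxed molecules of the two sides at ωB97M-V/def2-TZVP//B3LYP-D3(BJ)/def2-SVP in the gas phase for the methyl member, -40.4 kcal/mol, is higher than that for the bromo member, -43.1 kcal/mol. Finally, the barrier in electronic energy above the separated molecules at B3LYP-D3(BJ)/def2-SVP in the gas phase for the bromo member, 12.5 kcal/mol, is lower than that for the methyl member, 14.2 kcal/mol.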